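The forecaster thought at once of a ring closure in which each end of the three-atom unit would bond to one carbon of a vinyl group. The reaction as drawn is `[CH:8]#[N+:9][CH2-:1].C=CC(=O)[CH:6]=[CH2:2]>>C=CC(=O)[C@@H:6]1[CH2:1][N:9]=[CH:8][CH2:2]1`. As for the names used below, partner A is `[CH:8]#[N+:9][CH2-:1]`, which bears C1, C8 and N9, and partner B is `C=CC(=O)[CH:6]=[CH2:2]`, which bears C2 and C6. In the drawn structures C8-C2 forms and C1-C6 forms, and the product `C=CC(=O)[C@H]1CC=NC1` holds a five-membered ring that contains the nitrogen atom. The second vinyl group and the carbonyl group stand outside that ring in the product as drawn.

The forecaster reasoned that the ylide would be a high-lying, electron-rich species and that the vinyl ketone would be a good acceptor. The frontier gap was therefore expected to be small, and the barrier was expected to be low. The forecaster argued that an unsubstituted ylide would carry no load of substituents, so that only the cost of bending the three-atom unit and of pyramidalizing the alkene carbons would remain. For the geometry, the forecaster pictured C8 as the most nucleophilic end and expected it to reach for the terminal carbon C2, which it thought the most electrophilic position of the alkene. That contact should then be the closer of the two at the saddle point. The forecaster assumed that negative charge gathering at C6 would spread into the carbonyl group, so that C1-C6 would need to close to a lesser degree at that stage and would stay the wider contact. A low barrier with one bond scarcely started should, in the forecaster's view, place the saddle point early on the path.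

The saddle point, in which the carbonyl group is s-cis to the reacting double bond, comes next, beginning with its geometry. The optimised structure has C8-C2 at 2.32 Å at the transition state. On this contact, the forecast of 2.25 Å for C8-C2 came out 0.07 Å too short, which counts as a hit. The other new contact appears as C1-C6 at 2.82 Å. The forecast of 2.65 Å for C1-C6 came out 0.17 Å too short. At the far end of the path the ring shows C8-C2 at 1.51 Å at the product end of the path and C1-C6 at 1.57 Å.

How far the bonding has come is a matter of bond orders, and a convention is needed: charges are IAO charges and bond orders are Wiberg bond orders in the IAO basis, at B3LYP-D3(BJ)/def2-SVP. The calculation finds C8-C2 with a bond order of 0.27 at the transition state and C1-C6 with a bond order of 0.12. Within the two partners it has C2-C6 with a bond order of 1.64 and N9-C1 with a bond order of 1.54. Expressed as progress, the two forming bonds have made 16% of their change in bond order on average. Regarding the position of the saddle point on the path, the blind forecast that the transition state would be early holds: the transition state is early. The flow of charge between the molecules is also available: partner A has given up 0.20 e of charge at the transition state. For the orbitals, the gap from the HOMO of partner B to the LUMO of partner A at B3LYP-D3(BJ)/def2-SVP, 6.6 eV, is larger than the gap from the HOMO of partner A to the LUMO of partner B at B3LYP-D3(BJ)/def2-SVP, 3.5 eV.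

The energies remain, and their convention is stated once: the level is ωB97M-V/def2-TZVP//B3LYP-D3(BJ)/def2-SVP in the gas phase and the energies are given in electronic energy, unless something else is named; a barrier is counted from the separated molecules. The ring closure comes with a -76.7 kcal/mol reaction energy in electronic energy between the separate, relaxed molecules of the two sides at ωB97M-V/def2-TZVP//B3LYP-D3(BJ)/def2-SVP in the gas phase. A decomposition is available at the level of the geometry: the 5.0 kcal/mol of electronic energy to distort partner A, the 2.4 kcal/mol of electronic energy to distort partner B and the electronic interaction energy of -11.8 kcal/mol between them add up to the barrier of -4.4 kcal/mol in electronic energy above the separated molecules at B3LYP-D3(BJ)/def2-SVP in the gas phase. The single-point energy on the same geometry yields a barrier of -1.6 kcal/mol in electronic energy above the separated molecules at ωB97M-V/def2-TZVP//B3LYP-D3(BJ)/def2-SVP in the gas phase. Set against that number, the blind forecast of 6.0 kcal/mol for the barrier in electronic energy above the separated molecules at ωB97M-V/def2-TZVP//B3LYP-D3(BJ)/def2-SVP in the gas phase came out 7.6 kcal/mol too high.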